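`C/[N+:2]([CH2-:8])=[CH:6]/C#N.C[Se][CH:1]=[CH2:9]`

Student: When these two molecules close up into a ring, what actually happens to the bonds along the way, and where does the energy peak?

Start with the bonds. C6-C1 forms and C8-C9 forms; these are the two new bonds, and nothing in the drawing breaks outright. The whole change is `C/[N+:2]([CH2-:8])=[CH:6]/C#N.C[Se][CH:1]=[CH2:9]>>C[Se][C@H:1]1[C@@H:6](C#N)[N:2](C)[CH2:8][CH2:9]1`. One reactant is `C/[N+:2]([CH2-:8])=[CH:6]/C#N`: a positively charged nitrogen, N2, carrying a methyl group, a negatively charged methylene end C8, and a double bond to C6, which bears the cyano group. The other reactant is `C[Se][CH:1]=[CH2:9]`: an alkene whose carbon C1 holds the methylseleno group and whose other carbon C9 is an unsubstituted methylene end. The product `C[Se][C@H:1]1[C@@H:6](C#N)[N:2](C)[CH2:8][CH2:9]1` is a five-membered ring made of one nitrogen and four carbons, with the cyano group and the methylseleno group on neighbouring ring carbons. In the drawing C1-C9 and N2-C6 each drop to a single bond. The shape of the transition state in the calculation is exo.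

That leaves three things open. How high is the climb? Where on the path does the top lie? And do the two new bonds come on side by side, or one after the other?

Two conventions are needed to follow the answer. On the bonds, by bond order is meant the Wiberg bond order in the IAO basis. On the energies, energies are given in electronic energy at B3LYP-D3(BJ)/def2-SVP in the gas phase, unless something else is named, and a barrier is counted from the complex of the two partners.

Now walk the path from the reactant end. Look at the two gaps that have to close, the one between the cyano-bearing carbon and the selenium-bearing carbon, and the one between the two methylene ends. In the calculation, at 26% of the stretch of the path in which the bonds change the electronic energy at B3LYP-D3(BJ)/def2-SVP in the gas phase is 6.5 kcal/mol above the complex of the two partners, with C6-C1 at 2.93 Å (bond order 0.12), C8-C9 at 2.35 Å (0.23).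

The next thing to ask is where the top stands. According to the computed path, the transition state comes at 33% of the stretch of the path in which the bonds change. Its height comes out as a 7.0 kcal/mol barrier in electronic energy above the complex of the two partners at B3LYP-D3(BJ)/def2-SVP in the gas phase. Single-point energies on the same geometries give a 9.5 kcal/mol barrier in electronic energy above the complex of the two partners at ωB97M-V/def2-TZVP//B3LYP-D3(BJ)/def2-SVP in the gas phase.

Now the question of sequence. Each new bond has its own midpoint on the path, and these can be set next to each other. For the methylene ends, C8-C9 reaches half of its change at 39% of the stretch of the path in which the bonds change. For the substituted carbons, C6-C1 reaches half of its change at 67% of that stretch. As for the sequence itself, along the path C8-C9 changes before C6-C1.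

Does that mean the path pauses somewhere between the two closures? The computed profile speaks to this directly: along the path the bonds change in one stage.

Last, go to the product end and look at the same two distances again, now as ring bonds, and at where the energy stands relative to the starting complex. There the optimised path shows that at 97% of the stretch of the path in which the bonds change the electronic energy at B3LYP-D3(BJ)/def2-SVP in the gas phase is 31.9 kcal/mol below the complex of the two partners, with C6-C1 at 1.81 Å (bond order 0.82), C8-C9 at 1.55 Å (0.98).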